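Student: How high is the barrier when `CCCNNC` splits off ethane, and how far off is a guess made from the drawings alone?

Tutor: Begin with what the forecaster could see, and what not. It had the drawn structures, the list of bonds that change, and the level and medium of the calculation. It had no energy, no distance and no bond order. The labelled reaction is `C[NH:5][NH:3][CH2:2][CH2:6]C>>C/[N:5]=[NH+:3]\[CH2-:2].C[CH3:6]`. In the reactant H5 sits on N5, N5 is bonded to N3, N3 to C2, and C2 to C6. Between reactant and products C6-H5 forms, C2-C6 breaks and N5-H5 breaks. The products are `[CH2-:2]/[NH+:3]=[N:5]\C`, drawn with a negative formal charge on C2 and a positive one on N3, and ethane, `C[CH3:6]`. The reacting atoms N5, N3, C2, C6 and H5 close a ring of five atoms at the saddle point.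

Now the reasoning from the drawings. The forecaster reasoned that a ring of five atoms would bend the hydrogen transfer and make it costly. It reasoned that breaking a carbon-carbon single bond with no activating group nearby would add to the cost. The forecaster judged that the separated charges of the product would find no support in the gas phase, and, mistakenly, that a carbanion at C2 would have nothing to spread its charge; in fact the product is an azomethine imine, in which that charge is delocalised onto N5. The forecaster concluded that the barrier should be very high. It expected the saddle point to look like the product, so that it would be late. In such a picture the new bond from C6 to H5 should be close to its final length, and the bond from N5 to H5 should be stretched a good deal.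

Next, the geometry of the calculated saddle point. The calculation gives 1.47 Å for C6-H5 and 2.54 Å for C2-C6 and 1.24 Å for N5-H5 at the transition state. For the electronic side a convention is needed: by bond order is meant the Wiberg bond order in the IAO basis, by charge the IAO charge, at B3LYP-D3(BJ)/def2-SVP on the data set's geometries. On how far each bond has come: C6-H5 has made 43% of its change in bond order at the transition state, and N5-H5 has made 43% of its change in bond order. For the carbon-carbon bond, C2-C6 has made 63% of its change in bond order. Comparing the two breaking bonds, at the transition state, N5-H5 is less advanced than C2-C6. Over all three, on average the three forming and breaking bonds stand at 50% of their change in bond order at the transition state. The two bonds of the skeleton that stay in place show a C2-N3 bond order of 1.40 and an N3-N5 bond order of 1.10. The charges come out as -0.20 e on C2 and -0.43 e on C6.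

The energies need their convention too: the level is B3LYP-D3/TZVP in the gas phase and the energies are given in electronic energy, unless something else is named; a barrier is counted from the reactant as the data set optimised it on its own. The energies are the RGD1 data set's own, at B3LYP-D3/TZVP; the set assigned the saddle point to this reaction with a trained classifier and reports no path followed from it at a DFT level; bond orders and charges are ours, at B3LYP-D3(BJ)/def2-SVP on the data set's geometries. For the climb the calculation gives a 73.4 kcal/mol barrier in electronic energy at B3LYP-D3/TZVP in the gas phase (above the reactant as the data set optimised it on its own). Between the two sides it gives a reaction energy of 26.0 kcal/mol in electronic energy at B3LYP-D3/TZVP in the gas phase (between the molecules of the two sides, each as the data set optimised it on its own). For the back reaction, in which ethane adds to the other product, it gives a reverse barrier of 47.4 kcal/mol in electronic energy at B3LYP-D3/TZVP in the gas phase (above the separate products, each as the data set optimised it on its own).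

Now the verdicts, item by item. On the height: the blind forecast of 88.0 kcal/mol for the barrier in electronic energy at B3LYP-D3/TZVP in the gas phase (above the reactant as the data set optimised it on its own) came out 14.6 kcal/mol too high. On the look of the saddle point: the blind forecast that the transition state would be late does not hold: this is a central transition state. On the forming bond: the blind forecast of 1.35 Å for C6-H5 at the transition state came out 0.12 Å too short, which counts as a hit. On the bond from nitrogen to hydrogen: the forecast of 1.48 Å for N5-H5 came out 0.24 Å too long.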